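`O=[S:3]1(=O)[CH2:5][CH:2]=[C:6](F)[CH2:1]1`

Groups at the reacting atoms, as drawn: S3 carries two oxo oxygens, which makes it a sulfonyl group, and its other two bonds go to the methylene carbons C5 and C1. C6 carries the only fluorine in the molecule. C2 carries one hydrogen, and C1 and C5 carry two hydrogens each. So C1 stands next to the fluorine-bearing carbon, while C5 stands next to C2, which bears hydrogen. The two carbons on sulfur are both methylenes, yet they are different positions in the drawing.

The whole step, with labels: `O=[S:3]1(=O)[CH2:5][CH:2]=[C:6](F)[CH2:1]1>>O=[S:3]=O.F[C:6]([CH:2]=[CH2:5])=[CH2:1]`. The starting material, `O=S1(=O)CC=C(F)C1`, is a five-membered ring of one sulfur and four carbons with one carbon-carbon double bond. On the right stand sulfur dioxide, `O=S=O`, and the diene `C=CC(=C)F`, an open chain with no ring left in it.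

The step drawn here, read from left to right, is a cheletropic loss of sulfur dioxide from a 3-sulfolene to a diene.

Now the account of the bonds, walking round the ring. From S3 the ring goes to C5, then C2, then across the double bond to C6, then C1, and back to S3. C5-S3 breaks. C1-S3 breaks. These are the two breaking bonds, and they are the two bonds that hold the sulfur in the ring. S3 leaves with both of its oxygens still on it, as the sulfur dioxide on the right.

The four carbons stay joined in their chain C5, C2, C6, C1, and the three bonds of that chain all change. C5-C2 rises to a double bond. C6-C1 rises to a double bond. C2-C6 drops to a single bond. That makes five bonds in the count: two breaking and three changing order, all in the same step.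

No hydrogen moves and the fluorine stays where it is. In the diene, C1 and C5 are the two methylene ends of the chain. C2 and C6 are its two inner carbons, C2 with its hydrogen and C6 with its fluorine.

How far a bond has come means the share that it has made of its change in Wiberg bond order between the path's two ends; energies are electronic, at B3LYP-D3(BJ)/def2-SVP, in the gas phase, counted from the minimum at the reactant end of the path. This step's barrier is 18.7 kcal/mol and its reaction energy +0.2 kcal/mol. The saddle point has C5-S3 at 2.38 Å (bond order 0.32) and C1-S3 at 2.22 Å (bond order 0.40). At the saddle point the two breaking bonds have come 52% of their way on the mean; its class, 408 steps computed alike, has a median of 54%, with eight of ten from 50% to 58%: this step lies inside that span. These steps split at their median reaction energy, +1.1 kcal/mol: the half with the lower reaction energies has its saddle points at a median of 54%, the other half at 55%: within a point of each other: in this class the two halves do not part; this step is of the half with the lower reaction energies. Beside two other classes computed alike, from the most downhill on, each with its median reaction energy and the median of how far the bonds have come at its saddle points: 222 steps of the kind a diimide reduction of an alkene: -71.4 kcal/mol, 21%; 165 steps of the kind a hetero-Diels-Alder reaction of a heterodiene with an alkene: -29.0 kcal/mol, 35%; this step's own class, 408 steps: +1.1 kcal/mol, 54%. On a next step of this step's class allow for 4 points to either side of the class's median: eight of ten or more of its steps lie within that. B3LYP-D3(BJ)/def2-SVP puts this step's barrier too low: on the same geometries ωB97M-V/def2-TZVP gives 32.9 kcal/mol. For steps of this kind ωB97M-V/def2-TZVP puts the reaction energy about 13 kcal/mol higher than B3LYP-D3(BJ)/def2-SVP does, which would make it about +13 kcal/mol for this step. At ωB97M-V/def2-TZVP the median reaction energy for this step's class would be about +14 kcal/mol in place of +1.1 kcal/mol.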